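What is the barrier of the step below, and how does its value depend on the kind of energy and on the starting point of the count?

The step as drawn is `[CH:3]#[N+:7][NH-:2].Fc1cc(F)cc([C:5]#[CH:6])c1>>Fc1cc(F)cc(-[c:5]2[nH:2][n:7][cH:3][cH:6]2)c1`. On the alkyne, C5 carries the difluorophenyl ring and C6 carries a hydrogen. On the other partner, C3 carries a hydrogen, N2 carries a hydrogen and a formal negative charge, and N7 between them carries a formal positive charge. The bonds C3-C6 and N2-C5 form, and the product holds a five-membered ring with two neighbouring nitrogens.

The step drawn here, read from left to right, is a 1,3-dipolar cycloaddition of a nitrile imine to an alkyne.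

The forecaster reasoned that this dipole was highly reactive and paid a small cost for distortion. It thought that alkynes would accept such a dipole readily. It expected the electron-poor aryl group to shave a little more off the climb. The forecaster judged that trading pi bonds of both partners for two new sigma bonds and a stable ring should release a very large amount of energy.

For the answer, energies are given in electronic energy at ωB97M-V/def2-TZVP//B3LYP-D3(BJ)/def2-SVP in the gas phase and a barrier is counted from the separated molecules, unless something else is named. The calculation gives a barrier of 8.0 kcal/mol above the separated molecules, in electronic energy at ωB97M-V/def2-TZVP//B3LYP-D3(BJ)/def2-SVP in the gas phase. The blind forecast of 9.0 kcal/mol for the barrier in electronic energy above the separated molecules at ωB97M-V/def2-TZVP//B3LYP-D3(BJ)/def2-SVP in the gas phase lies 1.0 kcal/mol over the calculated value and counts as a hit.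

The next kind of energy brings in the vibrations. With zero-point energy the step shows a barrier of 8.9 kcal/mol above the separated molecules, in electronic energy with zero-point energy at ωB97M-V/def2-TZVP//B3LYP-D3(BJ)/def2-SVP in the gas phase. Enthalpy yields a barrier of 8.6 kcal/mol above the separated molecules, in enthalpy at ωB97M-V/def2-TZVP//B3LYP-D3(BJ)/def2-SVP in the gas phase.

The free energy of activation is the difference in free energy between the transition state and the reactants in their standard state. For this step the figure is a barrier of 19.4 kcal/mol above the separated molecules, in free energy (harmonic, 1 atm) at ωB97M-V/def2-TZVP//B3LYP-D3(BJ)/def2-SVP in the gas phase. The barrier, counted from the separated molecules, rises by 11.4 kcal/mol when free energy (harmonic, 1 atm) takes the place of electronic energy at B3LYP-D3(BJ)/def2-SVP in the gas phase. The low modes after Grimme give a barrier of 20.3 kcal/mol above the separated molecules, in free energy (low modes after Grimme, 1 atm) at ωB97M-V/def2-TZVP//B3LYP-D3(BJ)/def2-SVP in the gas phase. With the other standard state the two treatments give a barrier of 17.5 kcal/mol above the separated molecules, in free energy (harmonic, 1 M) at ωB97M-V/def2-TZVP//B3LYP-D3(BJ)/def2-SVP in the gas phase and a barrier of 18.4 kcal/mol above the separated molecules, in free energy (low modes after Grimme, 1 M) at ωB97M-V/def2-TZVP//B3LYP-D3(BJ)/def2-SVP in the gas phase.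

The second possible zero is the complex of the two partners, the minimum at the reactant end of the path. From this zero the step has a barrier of 11.6 kcal/mol above the complex of the two partners, in electronic energy at ωB97M-V/def2-TZVP//B3LYP-D3(BJ)/def2-SVP in the gas phase. Next comes a barrier of 11.8 kcal/mol above the complex of the two partners, in electronic energy with zero-point energy at ωB97M-V/def2-TZVP//B3LYP-D3(BJ)/def2-SVP in the gas phase, and then a barrier of 10.8 kcal/mol above the complex of the two partners, in enthalpy at ωB97M-V/def2-TZVP//B3LYP-D3(BJ)/def2-SVP in the gas phase. The free-energy counterparts are a barrier of 14.0 kcal/mol above the complex of the two partners, in free energy (harmonic, 1 atm) at ωB97M-V/def2-TZVP//B3LYP-D3(BJ)/def2-SVP in the gas phase and a barrier of 13.1 kcal/mol above the complex of the two partners, in free energy (low modes after Grimme, 1 atm) at ωB97M-V/def2-TZVP//B3LYP-D3(BJ)/def2-SVP in the gas phase. With the other standard state the calculation shows a barrier of 14.0 kcal/mol above the complex of the two partners, in free energy (harmonic, 1 M) at ωB97M-V/def2-TZVP//B3LYP-D3(BJ)/def2-SVP in the gas phase and a barrier of 13.1 kcal/mol above the complex of the two partners, in free energy (low modes after Grimme, 1 M) at ωB97M-V/def2-TZVP//B3LYP-D3(BJ)/def2-SVP in the gas phase. Counted from the complex of the two partners the barrier in electronic energy at B3LYP-D3(BJ)/def2-SVP in the gas phase is 5.4 kcal/mol higher than counted from the separated molecules. One caution: in a basis of this size each partner borrows the other's basis functions once the two are close, which lowers the complex and the transition state by a few kcal/mol against the separated molecules (basis-set superposition).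

The last question is where the step leads. The step has a reaction energy of -111.9 kcal/mol between the separate, relaxed molecules of the two sides, in electronic energy at ωB97M-V/def2-TZVP//B3LYP-D3(BJ)/def2-SVP in the gas phase. The blind forecast of -85.0 kcal/mol for the reaction energy in electronic energy between the separate, relaxed molecules of the two sides at ωB97M-V/def2-TZVP//B3LYP-D3(BJ)/def2-SVP in the gas phase lies 26.9 kcal/mol over the calculated value. The path has a reaction energy of -108.3 kcal/mol between the minima at the two ends of the path, in electronic energy at ωB97M-V/def2-TZVP//B3LYP-D3(BJ)/def2-SVP in the gas phase. The same path shows a reaction energy of -105.5 kcal/mol between the minima at the two ends of the path, in electronic energy at B3LYP-D3(BJ)/def2-SVP in the gas phase.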